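I start with what is drawn. The dipole `[O-:3][N+:8]#[C:5]c1cccc(F)c1` carries a 3-fluorophenyl ring on C5, and `[CH:5]#[N+:8][O-:3]` carries hydrogen on that same atom. The partner `[CH2:9]=[C:2](C)C` is common to both: two methyl groups on C2 and a methylene end at C9. So the group that varies stands directly on an atom that gains a bond. C5-C9 forms, and O3-C2 forms in the same step. C9-C2 drops to a single bond, and the drawn triple bond C5-N8 becomes a double bond. Each product, `CC1(C)CC(c2cccc(F)c2)=NO1` and `CC1(C)CC=NO1`, is a ring of five atoms.

What should the aryl ring do? The forecaster reasoned that it would conjugate with the carbon-nitrogen-oxygen unit and make the dipole less reactive. It reasoned that part of that stabilization would be lost as the dipole bent in the transition state. The forecaster judged that the fluorine at the meta position would be a mild perturbation and could offset none of that cost. The forecaster expected the hydrogen member to have the lower barrier, and it guessed a size for the gap.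

Energies are given in electronic energy at ωB97M-V/def2-TZVP//B3LYP-D3(BJ)/def2-SVP in the gas phase, unless something else is named, and a barrier is counted from the separated molecules. The blind forecast that the hydrogen member would have the lower barrier does not hold: the barrier in electronic energy above the separated molecules at ωB97M-V/def2-TZVP//B3LYP-D3(BJ)/def2-SVP in the gas phase for the 3-fluorophenyl member, 12.8 kcal/mol, is lower than that for the hydrogen member, 14.3 kcal/mol. On the size of the gap, the blind forecast of 2.0 kcal/mol for the gap by which the hydrogen member would lie below the other, both barriers taken in electronic energy above the separated molecules at ωB97M-V/def2-TZVP//B3LYP-D3(BJ)/def2-SVP in the gas phase, came out 3.5 kcal/mol too large. With the 3-fluorophenyl ring on C5, the barrier in electronic energy above the separated molecules at ωB97M-V/def2-TZVP//B3LYP-D3(BJ)/def2-SVP in the gas phase of the 3-fluorophenyl member lies 1.5 kcal/mol below that of the hydrogen member.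

Now I look inside each transition state. Bond orders are Wiberg bond orders in the IAO basis and charges are IAO charges, at B3LYP-D3(BJ)/def2-SVP. C5 carries the group I changed. I ask about that atom next. In the calculation, the charge on C5 at the transition state of the 3-fluorophenyl member, 0.03 e, is more positive than that at the transition state of the hydrogen member, -0.14 e.

The two forming bonds are C5-C9 and O3-C2. Then I ask about them and about the charges on O3, C9 and C2. Here the two members are about the same in the mean share of their change in bond order that the two forming bonds have made, the charge on O3, the charge on C9, the charge on C2 and the synchronicity, all at the transition state. For the place on the path, the transition state is early in both members.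

Now the products. I commit to the computed energies of the whole step: the reaction energy in electronic energy between the separate, relaxed molecules of the two sides at ωB97M-V/def2-TZVP//B3LYP-D3(BJ)/def2-SVP in the gas phase for the hydrogen member, -51.3 kcal/mol, is higher than that for the 3-fluorophenyl member, -53.1 kcal/mol.

Back to the barriers for one final look: the barrier in electronic energy above the separated molecules at B3LYP-D3(BJ)/def2-SVP in the gas phase for the 3-fluorophenyl member, 7.9 kcal/mol, is lower than that for the hydrogen member, 9.6 kcal/mol.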